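Question: for the addition of `CC(=O)OO` to `C/C=C\N` giving `CC(=O)C(C)C(N)OO`, how high is the barrier, how long are the changing bonds at the saddle point, and what does the transition state look like?

The forecaster could see the drawn structures, the list of bonds that change and what was asked; it could see no number of the calculation. The labelled reaction is `C/[CH:1]=[CH:9]\N.C[C:4](=O)[O:8]O>>C[C:4](=O)[CH:1](C)[CH:9](N)[O:8]O`. Between the reactants and the product, C4-C1 forms, O8-C9 forms and C4-O8 breaks. The double bond C9-C1 drops to a single bond. The acetyl group, bonded to O8 in the reactant, is bonded to C1 in the product. The hydroperoxy group is bonded to C9 in the product, the carbon that bears the amino group. The reacting atoms C1, C4, O8 and C9 form a ring of four atoms at the transition state.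

The forecaster reasoned that the amino nitrogen on C9 pushes electron density onto C1. It expected C1 to be the nucleophilic end and to reach toward the carbonyl carbon C4. The forecaster thought that positive charge would then build at C9, where the nitrogen lone pair could stabilise it. It expected O8 to carry negative charge as C4-O8 loosens, and it expected O8 to be drawn toward C9. On the barrier, the forecaster argued that four-centre additions should be costly because of poor orbital overlap. It also reasoned that the polar push of the amino group and a polarised C4-O8 bond should bring the barrier below that of unassisted cases. For the geometry, the forecaster pictured C4-C1 as advanced but still long at the transition state. It expected C4-O8 to be stretched from its resting length. The forecaster judged that bond making and bond breaking would stand at about the same stage, and it concluded that the transition state would be central.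

The energies are electronic energies at B3LYP-D3/TZVP in the gas phase, each side as the set optimised it, each molecule on its own: the energies and the saddle point come from the RGD1 data set, which assigned the saddle point to this reaction with a trained classifier and reports no path followed from it at a DFT level. Ours are the bond orders (Wiberg, IAO basis) and the IAO charges, at B3LYP-D3(BJ)/def2-SVP on the set's geometries.

The geometry comes before the energies. For the new carbon-carbon bond the optimised saddle point has a C4-C1 distance of 1.69 Å at the transition state. On this distance, the forecast of 2.05 Å for C4-C1 was 0.36 Å too long. The bond between the acetyl carbon and the peroxide oxygen comes next, with a C4-O8 distance of 1.65 Å. The forecast of 1.75 Å for C4-O8 was 0.10 Å too long, which counts as a hit. The remaining contact of the four-membered ring is the one between O8 and C9: O8-C9 at the transition state, 2.26 Å, is longer than C4-O8, 1.65 Å.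

The bond orders describe the same picture in another measure. The analysis finds C4-C1 with a bond order of 0.72 at the transition state and C4-O8 with a bond order of 0.61. Expressed as shares of the change between reactant and product, C4-C1 stands at 75% of its change in bond order, and C4-O8 stands at 44% of its change in bond order. For the carbon-oxygen contact, O8-C9 stands at 17% of its change in bond order. The former double bond appears as C9-C1 with a bond order of 1.12. Over the whole set, on average the three forming and breaking bonds stand at 46% of their change in bond order. As to the look of the transition state, the blind forecast that the transition state would be central holds: the saddle point is central.

Now the energies. The product side lies at a reaction energy of -8.0 kcal/mol. The back reaction has a 38.2 kcal/mol reverse barrier above the product. In the forward direction the calculation gives a barrier of 30.1 kcal/mol above the separate reactants. For this height, the blind forecast of 30.0 kcal/mol for the barrier was 0.1 kcal/mol too low, which counts as a hit.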